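Student: What does the saddle point look like when `C=CNC` and `C=CO` join to give `C=CC(O)CNC`, and how high does it stand?

Tutor: Let us begin with a forecaster who saw only the drawn structures. The forecaster thought at once of an exchange among four atoms set in a small ring. It reasoned that such an arrangement would not give a smooth orbital correlation between reactants and product. The forecaster argued that the nitrogen and the oxygen substituents would polarise the two double bonds, and mistakenly concluded that each forming bond should pair a nucleophilic centre with an electrophilic one, when in fact the nucleophilic nitrogen meets the enol's nucleophilic carbon and the two donor-bearing carbons meet each other. It thought that this supposed help would be limited. Cutting a strong bond between nitrogen and an unsaturated carbon, while the nitrogen lone pair shifts to another carbon, was expected to be costly, so a high barrier was expected. For the geometry, the forecaster pictured the nitrogen about equally detached from its old carbon and attached to its new one. Both bonds to nitrogen should then be stretched to about the same length, and the breaking one was expected to be a little shorter than the forming one. From that balance the forecaster concluded that the transition state would be central.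

Now read the labelled reaction yourself: `O[CH:4]=[CH2:3].C=[CH:1][NH:2]C>>C=[CH:1][CH:4](O)[CH2:3][NH:2]C`. C1-C4 forms and N2-C3 forms, while N2-C1 breaks. C4-C3, drawn double in the enol reactant, drops to a single bond in the product. The methylamino group therefore sits on C1 in the reactant and on C3 in the product, and the hydroxyl group stays on C4. The four labelled atoms make up a ring of four at the saddle point.

The energies are electronic energies at B3LYP-D3/TZVP in the gas phase, each side as the set optimised it, each molecule on its own: the energies and the saddle point come from the RGD1 data set, which assigned the saddle point to this reaction with a trained classifier and reports no path followed from it at a DFT level. Ours are the bond orders (Wiberg, IAO basis) and the IAO charges, at B3LYP-D3(BJ)/def2-SVP on the set's geometries.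

Take the geometry of that ring, beginning with the new bond to nitrogen. The optimised saddle point has N2-C3 at 1.94 Å at the transition state. On this distance, the forecast of 2.10 Å for N2-C3 is 0.16 Å longer than the calculated value. The old bond to nitrogen is the next to ask about, and the structure shows N2-C1 at 1.52 Å. The forecast of 2.00 Å for N2-C1 is 0.48 Å longer than the calculated value. The carbon-carbon contact completes the ring, with C1-C4 at 1.78 Å.

Bond orders tell how far each bond has changed in this one picture. For the two forming bonds, C1-C4 has made 63% of its change in bond order, and N2-C3 has made 48% of its change in bond order. For the breaking bond, N2-C1 has made 23% of its change in bond order. Set against each of the forming bonds in turn: at the transition state, N2-C1 is less advanced than C1-C4, and at the transition state, N2-C1 is less advanced than N2-C3. The nitrogen is thus less detached from its old carbon than attached to its new one, whereas the forecaster had pictured these as about equal. The former double bond of the enol shows a C4-C3 bond order of 1.17 at the transition state. The overall measure is that on average the three forming and breaking bonds stand at 45% of their change in bond order, and the ring has a synchronicity of 0.76 at the transition state. As to where the saddle point stands between the two sides, the blind forecast that the transition state would be central holds: this is a central transition state.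

The energies remain. Comparing product and reactants yields a reaction energy that comes to -14.5 kcal/mol. For the way back, the calculation finds a 76.5 kcal/mol reverse barrier above the product. In the forward direction there is a 61.9 kcal/mol barrier above the separate reactants. On that height, the blind forecast of 46.0 kcal/mol for the barrier lies 15.9 kcal/mol under the calculated value.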